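A: Two structures and one arrow: `CO/C=C/[CH:2]=[CH:6]\[CH:4]=[CH:5]/[CH2:9]C(F)(F)F>>CO/C=C/[CH2:2]/[CH:6]=[CH:4]\[CH:5]=[CH:9]\C(F)(F)F`. At once the forecaster thought of H9 passing from C9 to C2 along the carbon chain.

B: The step drawn here, read from left to right, is a [1,5]-sigmatropic hydrogen shift. Reading the drawing, which bonds have to change?

A: H9-C2 forms and H9-C9 breaks. C6-C2 drops to a single bond and C5-C4 drops to a single bond, while C4-C6 rises to a double bond and C9-C5 rises to a double bond. C9 carries the trifluoromethyl group, and C2 is joined to the methoxy-bearing vinyl group.

B: How could those two ends reach each other?

A: The forecaster reasoned that the two double bonds between them would hold C9 and C2 close enough to share the hydrogen.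

B: And the height of the barrier?

A: It reasoned from the groups at the two ends. The forecaster expected the trifluoromethyl group to ease the breaking of H9-C9 a little by polarizing it. The forecaster mistakenly held that the methoxy-bearing vinyl group, whose π donation in fact goes to C6 and C5, should enrich C2 and so make it a good acceptor for the hydrogen.

B: Anything working against that?

A: The forecaster argued that the reactant would enjoy conjugation from the enol ether through both double bonds. It reasoned that the product would interrupt that conjugation at C2. That should make the step somewhat uphill and should raise the barrier a little. From that balance the forecaster concluded on a single barrier in free energy.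

B: And the shape of the saddle point?

A: The forecaster expected a nearly symmetric transition state with both partial bonds stretched to similar lengths. The slight uphill character should make H9-C2 marginally shorter than H9-C9. The forecaster judged the position central.

B: Now the calculation. On what footing do its numbers stand?

A: Energies are given in free energy (low modes after Grimme, 1 atm) at ωB97X-D/def2-TZVP//B3LYP-D3(BJ)/def2-SVP in the gas phase, unless something else is named, and a barrier is counted from the reactant at its lowest located minimum. The two sides of the arrow are separated by a reaction energy of 6.1 kcal/mol in free energy (low modes after Grimme, 1 atm) between the separate, relaxed molecules of the two sides at ωB97X-D/def2-TZVP//B3LYP-D3(BJ)/def2-SVP in the gas phase.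

B: How high is the climb?

A: The calculation arrives at a 40.9 kcal/mol barrier in free energy (low modes after Grimme, 1 atm) above the reactant at its lowest located minimum at ωB97X-D/def2-TZVP//B3LYP-D3(BJ)/def2-SVP in the gas phase. The blind forecast of 33.0 kcal/mol for the barrier in free energy (low modes after Grimme, 1 atm) above the reactant at its lowest located minimum at ωB97X-D/def2-TZVP//B3LYP-D3(BJ)/def2-SVP in the gas phase was 7.9 kcal/mol too low.

B: What kind of path is it, and what sits at its top?

A: The path has a single stage. The optimised structure at the top has a single imaginary frequency of 1592i cm-1.

B: Take the departing hydrogen.

A: The path opens with H9-C9 at 1.10 Å at the reactant end of the path, and the saddle point has H9-C9 at 1.44 Å at the transition state. The forecast of 1.43 Å for H9-C9 was 0.01 Å too short, which counts as a hit.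

B: The other end?

A: The product end of the path has H9-C2 at 1.11 Å at the product end of the path, and the saddle point has H9-C2 at 1.44 Å at the transition state. For the forming bond, the forecast of 1.42 Å for H9-C2 was 0.02 Å too short, which counts as a hit.

B: Next, the bonds at that same point.

A: Bond orders are Wiberg bond orders in the IAO basis and charges are IAO charges, at B3LYP-D3(BJ)/def2-SVP. The two bonds to hydrogen stand at an H9-C2 bond order of 0.45 at the transition state and an H9-C9 bond order of 0.45. The carbon chain shows a C9-C5 bond order of 1.37 and a C4-C6 bond order of 1.50. Beside them stand a C5-C4 bond order of 1.42 and a C6-C2 bond order of 1.30.

B: How far have the two bonds to hydrogen travelled by then?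

A: H9-C2 has made 48% of its change in bond order, and H9-C9 has made 52% of its change in bond order. The two forming and breaking bonds have made 50% of their change in bond order on average. On the position of the saddle point, the blind forecast that the transition state would be central holds: the saddle point is central.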